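The forecaster reasoned first from the two structures, left end against right end. Here they are: `FC(F)(F)[C:6](=[NH:1])[O:5][CH2:8]/[CH:2]=[CH:9]\C1CC1>>FC(F)(F)[C:6]([NH:1][C@@H:9](C1CC1)[CH:2]=[CH2:8])=[O:5]`.

The step drawn here, read from left to right, is a [3,3]-sigmatropic rearrangement of an allylic imidate to an amide (the Overman type).

Reading the left side: N1 carries one hydrogen and is doubly bonded to C6. C6 also carries the trifluoromethyl group and O5. O5 is bonded to the methylene carbon C8, C8 to C2, and C2 is doubly bonded to C9, which bears the cyclopropyl ring. On the right side, N1 keeps its hydrogen and is now bonded to both C6 and C9, O5 is the carbonyl oxygen on C6, and C2 and C8 make up a terminal vinyl group on C9. The trifluoromethyl group stays on C6 and the cyclopropyl ring stays on C9. So N1-C9 forms and O5-C8 breaks. Around them, C6-O5 rises to a double bond and N1-C6 drops to a single bond, while C8-C2 rises to a double bond and C2-C9 drops to a single bond.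

The forecaster argued that the amide carbonyl would be far more stable than the imidate, and that this would give the step a strong pull. It reasoned that the trifluoromethyl group on C6 would pull electron density from the imidate and weaken the carbon-oxygen bond. That should make the break easier and help the barrier. The cyclopropyl group on C9 would be forced toward a pseudoaxial position by the geometry of the double bond, which should push the barrier up. The forecaster reasoned further that the cyclopropyl ring would stabilise a partial positive charge at C9, and that this would partly compensate. The forecaster judged that the pseudoaxial penalty and the trifluoromethyl assistance would net out to one definite figure for the barrier.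

For the geometry the forecaster expected the breaking O5-C8 to be stretched and already on its way. It expected the forming N1-C9 to be still long, and it reasoned that the pull toward the amide and the stabilisation at C9 would both lie behind that. The forecaster concluded that the transition state would be central overall, with a fairly advanced break set against a still loose formation.

Now the calculation. The saddle point has a single imaginary frequency of 367i cm-1. The reacting atoms form a ring of six atoms there, in a chair.

Next, the height of the climb. What follows is free energy (low modes after Grimme, 1 M) at ωB97X-D/def2-SVP on geometries from B3LYP-D3(BJ)/def2-SVP in the gas phase, with each barrier counted from the reactant at its lowest located minimum, wherever nothing else is named. On the geometries optimised at B3LYP-D3(BJ)/def2-SVP, the saddle point's and those of the minima on both sides, the barrier in free energy (low modes after Grimme, 1 M) above the reactant at its lowest located minimum in the gas phase comes to 29.4 kcal/mol at B3LYP-D3(BJ)/def2-SVP, 29.0 kcal/mol at B3LYP-D3(BJ)/def2-TZVP, 33.9 kcal/mol at ωB97X-D/6-311+G(d,p), 35.8 kcal/mol at ωB97X-D/def2-TZVP and 36.4 kcal/mol at ωB97X-D/def2-SVP. The blind forecast of 28.0 kcal/mol for the barrier in free energy (low modes after Grimme, 1 M) above the reactant at its lowest located minimum at ωB97X-D/def2-SVP//B3LYP-D3(BJ)/def2-SVP in the gas phase turned out 8.4 kcal/mol too low.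

The whole step carries a -20.6 kcal/mol reaction energy between the reactant and the product, each at its lowest located minimum, in free energy (low modes after Grimme, 1 M) at ωB97X-D/def2-SVP//B3LYP-D3(BJ)/def2-SVP in the gas phase.

The medium is the next thing to ask about, with acetonitrile taken up ahead of toluene. The barrier, counted from the reactant at its lowest located minimum, falls by 3.0 kcal/mol on the way from the gas phase into the SMD (solvation model based on density) continuum model of acetonitrile, at B3LYP-D3(BJ)/def2-SVP, in electronic energy. The barrier, counted from the reactant at its lowest located minimum, falls by 1.3 kcal/mol on the way from the gas phase into the SMD (solvation model based on density) continuum model of toluene, at B3LYP-D3(BJ)/def2-SVP, in electronic energy.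

Back to the geometry, starting with the bond that forms. The optimised structures have N1-C9 measuring 1.47 Å at the product end of the path and N1-C9 measuring 2.28 Å at the transition state. The forecast of 2.15 Å for N1-C9 turned out 0.13 Å too short, which counts as a hit.

The bond that breaks comes next, with O5-C8 measuring 1.46 Å at the reactant end of the path and O5-C8 measuring 2.06 Å at the transition state. The forecast of 1.95 Å for O5-C8 turned out 0.11 Å too short, which counts as a hit.

Lengths alone leave open how far each bond has come, so a word on the measure is needed. Here by bond order is meant the Wiberg bond order in the IAO basis, by charge the IAO charge, at B3LYP-D3(BJ)/def2-SVP. The saddle point has an N1-C9 bond order of 0.26 at the transition state and an O5-C8 bond order of 0.31. Around C6 stand a C6-O5 bond order of 1.41 and an N1-C6 bond order of 1.55. Across the allyl carbons, a C8-C2 bond order of 1.49 sits beside a C2-C9 bond order of 1.43.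

For the atoms of the breaking bond, the calculation has -0.36 e on O5 at the reactant end of the path and -0.45 e on O5 at the transition state. The carbon end carries -0.05 e on C8 at the reactant end of the path and -0.11 e on C8 at the transition state.

Now the look of the saddle point. N1-C9 has covered 27% of the way to its product bond order, and O5-C8 has covered 65% of the way to its product bond order. The path runs in one stage, and along the path O5-C8 changes before N1-C9. Of the stretching of the two forming and breaking bonds in the imaginary mode, O5-C8 makes up 53%. The two forming and breaking bonds have made 46% of their change in bond order on average at the transition state. The blind forecast that the transition state would be central holds: the saddle point is central.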